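`c1ccc2c(c1)CCO[C@@H]2[C@H]1Cc2ccccc2[C:6]1=[O:4].[RuH2:1]<-1<-2(<-[C-]#[O+])<-[P](C(C)C)(CC[NH:5]2CC[P]1(C(C)C)C(C)C)C(C)C`

Our organic partner, sitting beside a ruthenium complex, is a ketone: C6 carries O4 and belongs to a ring fused to a benzene ring, and the ring carbon next to C6 bears a cyclic ether that has its own fused benzene ring. Let us put the whole step on the board: `c1ccc2c(c1)CCO[C@@H]2[C@H]1Cc2ccccc2[C:6]1=[O:4].[RuH2:1]<-1<-2(<-[C-]#[O+])<-[P](C(C)C)(CC[NH:5]2CC[P]1(C(C)C)C(C)C)C(C)C>>c1ccc2c(c1)CCO[C@@H]2[C@H]1Cc2ccccc2[C@H:6]1[O-:4].[RuH+:1]<-1<-2(<-[C-]#[O+])<-[P](C(C)C)(C(C)C)CC[NH:5]1CC[P]2(C(C)C)C(C)C`. A neural network potential named OrbMol v2 provided both energies and geometries. At the start the two drawn molecules lie together as a single complex. At the start Ru1 bears carbon monoxide and an amine pincer with two diisopropylphosphino arms. Ru1 also carries H1 and a second hydride, and N5 of the pincer carries H5. What happens here is the shift of a hydride from a pincer complex of ruthenium to a carbonyl group, as far as the ion pair. As the drawing has it, C6-H1 forms while Ru1-H1 breaks. This is one step of the cycle, from a complex treated as already formed. Now we hand the board to a forecaster.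

The forecaster was given the drawing, the kind of step, the method and a note on the starting form, but no number. The forecaster reasoned that the hydrides on ruthenium, opposite each other, pushed strongly against one another and left H1 unusually hydridic and weakly held. It judged that the carbon monoxide withdrew some density while the phosphine arms and the amine kept the metal rich, which made the transfer look easy. It expected H5 to stay on N5 and point at O4, stabilising the developing alkoxide through a hydrogen bond, the main help for separating charge in the gas phase. It reasoned that C6, an aryl ketone carbon, was somewhat less electrophilic than an aliphatic one and that the ether ring beside it hindered approach against the isopropyl groups, though the ether oxygen and aryl faces might add weak contacts, and it settled on a modest barrier. It judged the step slightly uphill, with the cost of separating charge in vacuum offset by a tight ion pair and a strong new carbon-hydrogen bond. It expected a fairly early saddle point, with C6-H1 still long and Ru1-H1 only moderately stretched.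

Now we write up what the calculation gives us. OrbMol v2 approximates ωB97M-V/def2-TZVPD; a small network trained at this level on like steps corrected its electronic energies. We take the energies first. Counting starts at the starting form, with gas-phase electronic energy. We find an activation barrier of 10.1 kcal/mol. The start is one located arrangement of the partners, in one conformer, which need not be the lowest. The guess of 9.0 kcal/mol for the barrier proved 1.1 kcal/mol too low. The end lies 7.8 kcal/mol above the start, and beside it we note a barrier that comes to 2.3 kcal/mol for the way back. The forecast of 3.0 kcal/mol for end minus start proved 4.8 kcal/mol too low. One barrier of the step, forward or back, lies near the error of the method. Zero-point energy is not part of the electronic energies, and a hydrogen moves in this step.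

How far has H1 travelled? C6-H1 is 1.56 Å at the top of the barrier, and Ru1-H1 is 1.78 Å at the top of the barrier. The guess for C6-H1 at the transition state, 1.65 Å, lay 0.09 Å too long. On Ru1-H1 at the saddle the forecaster offered 1.84 Å, which is 0.06 Å too long. We add the angle at the travelling hydrogen and the carbonyl distance: the angle Ru1-H1-C6 measures 148° at the top of the barrier, and O4-C6 is 1.25 Å at the top of the barrier. Where is H5 meanwhile? At the top of the barrier O4···H5 measures 1.82 Å, and N5-H5 reads 1.03 Å at the top of the barrier. At the top of the barrier the angle N5-H5-O4 comes to 154°. We also jot down the pincer nitrogen: Ru1-N5 reads 2.18 Å at the top of the barrier. That leaves the two ends of the step on our board. No bond lengths are given for the start and the end, as too few were checked. At the end H1 still bridges to Ru1, though the drawing shows no bond. H5 stays on N5, and at the end it holds O4 in an ion pair, and its own move was not followed.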